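A: Here is the step as drawn: `CCc1cc(N2NC(=O)NC[CH2:9]2)ccc1.c1cccc2c1C(=O)[N:3]([O:8])C2=O>>c1(N2[CH:9]CNC(=O)N2)cccc(c1)CC.c12C([N:3](C(c1cccc2)=O)[OH:8])=O`. The substrate holds a six-membered ring with three nitrogens, and a carbonyl carbon stands between two of them. The third nitrogen bears the ethyl-substituted aryl group. C9 is a ring methylene carbon bonded to that nitrogen, and H9 is one of its hydrogens. The phthalimide oxyl carries O8 on N3.

B: Which bonds does the drawing change?

A: C9-H9 breaks and H9-O8 forms, which leaves a carbon radical at C9 and a hydrogen on O8.

B: What kind of step is that?

A: The reaction is a hydrogen atom transfer to the phthalimide N-oxyl radical.

B: What could one reason from the drawing alone?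

A: The forecaster had the structures, the bonds that change, the method and the questions, and no number. The forecaster reasoned that the lone pair on the neighbouring nitrogen could overlap with the half-filled orbital developing at C9. It expected this to weaken the carbon-hydrogen bond to about the strength of the new oxygen-hydrogen bond. The step should then be close to thermoneutral.

B: And the height of the barrier?

A: The forecaster expected charge to flow from the amine-like centre toward the oxyl oxygen, and that this should lower the barrier. It argued that binding between the partners would be given up in part, and that this would push the value upward. It judged that such abstractions would carry an intrinsic barrier even when close to thermoneutral.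

B: What about the geometry at the saddle point?

A: The forecaster pictured H9 almost centred between C9 and O8. It reasoned that an oxygen-hydrogen bond would naturally be shorter than a carbon-hydrogen bond, and that C9-H9 would be somewhat longer than H9-O8.

B: Now the calculation. What stands behind its numbers?

A: The measure is gas-phase electronic energy, from the complex of both partners. Behind the coordinates and energies stands OrbMol v2, which is a neural network potential. The potential imitates ωB97M-V with def2-TZVPD. Every electronic energy carries a correction from a small network taught on like steps at the potential's target DFT level.

B: How high is the step?

A: The computation finds a barrier that comes to 19.7 kcal/mol. The blind forecast of 11.0 kcal/mol for the barrier lies 8.7 kcal/mol under the calculated value. The barrier starts from a single conformer and arrangement of the partners, and a lower one may exist.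

B: What of N3-O8, on the oxyl?

A: The optimised structures have N3-O8 at 1.25 Å at the start of the path, N3-O8 measuring 1.32 Å at the saddle point and N3-O8 measuring 1.36 Å at the path's end.

B: And the bond at C9?

A: Here the structures show C9-H9 measuring 1.10 Å at the start of the path and C9-H9 measuring 1.22 Å at the saddle. The guess of 1.29 Å for C9-H9 is 0.07 Å longer than the calculated value.

B: Then the bond at O8?

A: The computed geometries give H9-O8 measuring 0.99 Å at the end of the path and H9-O8 measuring 1.38 Å in the transition structure. The guess of 1.23 Å for H9-O8 is 0.15 Å shorter than the calculated value. Electronic energies contain no zero-point energy, and a hydrogen moves in this step.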